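My notes give several different barriers for this one step, so which number is the barrier?

Let us start from the structures as drawn: `COc1cccc[n:6]1.CC(C)[C:8](=[O:1])[O:2][OH:4]>>COc1cccc[n+:6]1[O-:4].CC(C)[C:8]([OH:1])=[O:2]`. The pyridine has a ring of six atoms. Its nitrogen, N6, carries no hydrogen, and the carbon next to N6 bears a methoxy group. In the peracid, O4 carries H4 and is bonded to O2. O2 is bonded to C8, and C8 also holds the doubly bonded O1 and an isopropyl group.

As drawn, from left to right, this step is an oxidation of a pyridine at nitrogen to its N-oxide by a peracid.

Reading the two sides against each other, N6-O4 forms and H4-O1 forms, while O4-H4 breaks and O4-O2 breaks. C8-O1 drops to a single bond, and O2-C8 rises to a double bond.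

So how high is the saddle point on the way across, and how does that height change with the kind of energy we count? Every number below belongs to one and the same saddle point. We need a convention to begin with: unless the sentence names something else, read every energy as electronic energy at ωB97M-V/def2-TZVP on geometries from B3LYP-D3(BJ)/def2-SVP in the gas phase and every barrier as measured from the separated molecules.

On that footing, the step has a barrier of 25.9 kcal/mol above the separated molecules, in electronic energy at ωB97M-V/def2-TZVP//B3LYP-D3(BJ)/def2-SVP in the gas phase. With the zero-point term included, we reach a barrier of 25.8 kcal/mol above the separated molecules, in electronic energy with zero-point energy at ωB97M-V/def2-TZVP//B3LYP-D3(BJ)/def2-SVP in the gas phase. Passing to enthalpy, the calculation has a barrier of 25.8 kcal/mol above the separated molecules, in enthalpy at ωB97M-V/def2-TZVP//B3LYP-D3(BJ)/def2-SVP in the gas phase.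

Free energy comes next, and the saddle point now stands at a barrier of 37.5 kcal/mol above the separated molecules, in free energy (harmonic, 1 atm) at ωB97M-V/def2-TZVP//B3LYP-D3(BJ)/def2-SVP in the gas phase. The same passage can also be stated as a shift: going from electronic energy to free energy (harmonic, 1 atm) at B3LYP-D3(BJ)/def2-SVP in the gas phase raises the barrier, counted from the separated molecules, by 11.6 kcal/mol. Next comes the treatment of the low modes, which brings us to a barrier of 39.0 kcal/mol above the separated molecules, in free energy (low modes after Grimme, 1 atm) at ωB97M-V/def2-TZVP//B3LYP-D3(BJ)/def2-SVP in the gas phase.

One choice remains, the standard state. For dissolved species, the standard state of a free energy is the agreed reference concentration at which each species is counted, where a gas is counted at an agreed pressure. With that change, the harmonic treatment gives a barrier of 35.6 kcal/mol above the separated molecules, in free energy (harmonic, 1 M) at ωB97M-V/def2-TZVP//B3LYP-D3(BJ)/def2-SVP in the gas phase. The low-mode treatment gives a barrier of 37.1 kcal/mol above the separated molecules, in free energy (low modes after Grimme, 1 M) at ωB97M-V/def2-TZVP//B3LYP-D3(BJ)/def2-SVP in the gas phase.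

Where does the step lead?

The step has a reaction energy of -18.8 kcal/mol between the minima at the two ends of the path, in electronic energy at ωB97M-V/def2-TZVP//B3LYP-D3(BJ)/def2-SVP in the gas phase.

The calculation also reports a reaction energy of -21.6 kcal/mol between the minima at the two ends of the path, in electronic energy at B3LYP-D3(BJ)/def2-SVP in the gas phase.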